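Look at the two reactions as drawn before you think of any energy. The hydroxy member is `O[C:9](O)=[O:1].C[CH:6]=[CH2:4]>>C[C@H:6]1[C:9](O)(O)[O:1][CH2:4]1`, and the amino member is `N[C:9](O)=[O:1].C[CH:6]=[CH2:4]>>C[C@@H:6]1[C@@:9](N)(O)[O:1][CH2:4]1`. In both, propene meets a carbonyl group. C6-C9 forms, C4-O1 forms, and the four reacting atoms make a ring of four. C6 bears the methyl group, and C4 is the methylene end of the alkene. C9 bears one hydroxy group in both members. What is changed? Only the second group on C9: a hydroxy group in one member, an amino group in the other. It sits directly on an atom that gains a bond, and next to O1.

What would you expect from that? The forecaster reasoned that O1 acts as the nucleophilic end and reaches for C4, while C9 should be left with positive character. The forecaster argued that a lone-pair donor on C9 would enrich O1, and that it would also stabilise the positive character on C9. The forecaster judged nitrogen to be the better lone-pair donor of the two. The amino member was therefore expected to have the lower barrier, by a clear margin.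

Now you need energies, and a convention for them: barriers are counted from the separate reactants, each as the data set optimised it on its own; unless something else is named they are given in electronic energy, in the gas phase, at B3LYP-D3/TZVP. The energies are the RGD1 data set's own, at B3LYP-D3/TZVP; the set assigned each saddle point to its reaction with a trained classifier and reports no path followed from any of them at a DFT level; bond orders and charges are ours, at B3LYP-D3(BJ)/def2-SVP on the data set's geometries. On the two barriers: the blind forecast that the amino member would have the lower barrier does not hold: the barrier in electronic energy at B3LYP-D3/TZVP in the gas phase (above the separate reactants, each as the data set optimised it on its own) for the hydroxy member, 51.9 kcal/mol, is lower than that for the amino member, 58.5 kcal/mol. The calculation gives the difference directly: the barrier in electronic energy at B3LYP-D3/TZVP in the gas phase (above the separate reactants, each as the data set optimised it on its own) of the hydroxy member lies 6.6 kcal/mol below that of the amino member. On the size of the gap: the blind forecast of 3.0 kcal/mol for the gap by which the amino member would lie below the other, both barriers taken in electronic energy at B3LYP-D3/TZVP in the gas phase (above the separate reactants, each as the data set optimised it on its own), came out 9.6 kcal/mol too large.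

Next, set the two saddle points side by side. The changed group stands on C9. The bond to ask about is C6-C9, and the calculation finds that C6-C9 at the transition state of the hydroxy member, 1.95 Å, is shorter than that bond at the transition state of the amino member, 2.06 Å. And the other new bond, at the oxygen next to C9? Here C4-O1 at the transition state of the hydroxy member, 1.99 Å, is longer than that bond at the transition state of the amino member, 1.89 Å.

For charges and for how far bonds have changed you need one definition: by bond order is meant the Wiberg bond order in the IAO basis, by charge the IAO charge, at B3LYP-D3(BJ)/def2-SVP on the data set's geometries. What sits on C9 itself? The calculation finds that the charge on C9 at the transition state of the amino member, 0.60 e, is more negative than that at the transition state of the hydroxy member, 0.67 e. On its neighbour, the charge on O1 at the transition state of the amino member, -0.59 e, is more positive than that at the transition state of the hydroxy member, -0.63 e. On the alkene side, the charge on C6 at the transition state of the hydroxy member, -0.26 e, is more positive than that at the transition state of the amino member, -0.31 e, and the charge on C4 at the transition state of the amino member, -0.06 e, and that at the transition state of the hydroxy member, -0.04 e, are about the same. On the two new bonds of one member, C4-O1 and C6-C9 are about equally far along at the transition state of the amino member. On the position of the saddle point, the transition state is central in both members.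

What does the product side give? The calculation finds that the reaction energy in electronic energy at B3LYP-D3/TZVP in the gas phase (between the molecules of the two sides, each as the data set optimised it on its own) for the hydroxy member, 3.8 kcal/mol, is lower than that for the amino member, 15.3 kcal/mol.

Which distance at the transition state goes with the barrier in this pair?

In this pair the lower barrier in electronic energy at B3LYP-D3/TZVP in the gas phase goes with the longer C4-O1 distance at the transition state.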